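Which bonds change in the step `C[c:10]1[n:6][cH:2][cH:8][n:7][n:3]1.C[C:1](C=O)=[CH2:4]>>C[C@:10]12[N:6]=[CH:2][C@H:8]([N:7]=[N:3]1)[CH2:4][C@@:1]2(C)C=O`, and how far does its barrier differ from one calculation to the next?

C10-C1 and C8-C4 have to be made, and these two are the only bonds that form; nothing has to be broken outright, as every other change is one of bond order. The ring partner has six atoms, three nitrogens and three carbons, and runs C10, N6, C2, C8, N7, N3 and back to C10. C10 carries a methyl group, while C2 and C8 each carry a hydrogen. N3 and N7 are neighbours, and N6 stands between C10 and C2. C10 and C8 are linked through two ring atoms on either side, N6 and C2 on one and N3 and N7 on the other. The open-chain partner has a double bond between C1 and C4: C1 carries a methyl group and an aldehyde group, and C4 is a methylene end. The new bonds join the methyl-bearing ring carbon to the substituted alkene carbon, and the hydrogen-bearing C8 to the methylene end.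

C10 and C8 each take on a new carbon neighbour, so the ring bonds have to change. C10-N3, N7-C8, C10-N6 and C2-C8 each drop to a single bond. N3-N7 and N6-C2 each rise to a double bond. C1-C4 drops to a single bond.

The product is a bicycle with C10 and C8 as bridgeheads. Three bridges of two atoms each link them: N6 and C2, N3 and N7, and C1 and C4. Any two bridges and the bridgeheads make a ring of six atoms. All atoms of both partners stay in the product, the nitrogen pair N3 and N7 included. The aldehyde group appears unchanged on both sides. C10, C8 and C1 are stereocentres as drawn. In the transition state of this step, the aldehyde's carbonyl group is s-trans to the reacting C1-C4 double bond.

Each number in a solvent rests on single points at the gas-phase geometries, in electronic energy at B3LYP-D3(BJ)/def2-SVP, and is set against the gas phase; the barrier is counted from the complex of the two partners; up to 0.5 kcal/mol counts as about the same. For this step the calculation gives a barrier of 24.0 kcal/mol in the gas phase. In acetonitrile the conductor-like model lowers the barrier by 0.7 kcal/mol and SMD lowers it by 0.7 kcal/mol. In toluene the conductor-like model lowers the barrier by 0.4 kcal/mol and SMD raises it by 0.1 kcal/mol: both count as about the same as in the gas phase. Acetonitrile and toluene leave the barrier 0.3 kcal/mol apart, which counts as about the same, both in the conductor-like model. Charges are IAO charges. As drawn, the labelled atoms are C10, N6, C2, C8, N7 and N3 of the ring and C1 and C4 of the open-chain partner; at them C10-C1 and C8-C4 form, C10-N3, N7-C8, C10-N6, C2-C8 and C1-C4 drop to single bonds, and N3-N7 and N6-C2 rise to double bonds. The labelled atoms bear about as much charge, whatever its sign, at the transition state as at the reactant end of the path: within 0.10 e. Take the 8,461 steps computed alike whose labelled atoms bear about as much charge, signs aside, at the transition state, within 0.10 e: in every 100 of them acetonitrile in the conductor-like model lowers the barrier in 54, leaves it about the same in 33 and raises it in 13; this step is among the 54 with the lower barrier; in SMD acetonitrile lowers this step's barrier.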